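What a blind forecaster had to work from in this case can be stated exactly: the drawn structures, the bonds that change, the level of theory and the medium, and no number of the calculation. Every energy, length and charge of the path lay beyond its view. Partner A is `C=[CH:6][CH:2]=O`, which bears C2 and C6, and partner B is `C/[CH:4]=[CH:5]\N`, which bears C4 and C5. In the product C5-C2 and C4-C6 are new bonds, C2-C6 is lost and C5-C4 drops to a single bond, all in the same step.

The forecaster reasoned that losing a carbon-carbon sigma bond in the same step as the two additions would make the process expensive. It argued that a strong sigma bond would have to be largely broken before the second new bond could compensate. It expected charge separation to build up with no solvent to help. It reasoned that the amino group on C5 would push electron density to C4 and leave C5 able to carry positive charge. The first contact should be C4 reaching toward C6, which the forecaster mistakenly likened to a conjugate addition (C6 is the alpha carbon of partner A, and conjugate addition takes place at the terminal beta carbon). Only as that bond developed should C2-C6 loosen and C5 swing toward C2. At the transition state C4-C6 should be the advanced contact and C5-C2 should still be long. The forecaster concluded that the transition state would be central in its overall geometry.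

The energies are the place to begin. For what follows, barriers are counted from the complex of the two partners; unless something else is named they are given in electronic energy, in the gas phase, at ωB97M-V/def2-TZVP//B3LYP-D3(BJ)/def2-SVP. The step as a whole comes to a reaction energy of -15.0 kcal/mol in electronic energy between the minima at the two ends of the path at ωB97M-V/def2-TZVP//B3LYP-D3(BJ)/def2-SVP in the gas phase. The barrier in electronic energy above the complex of the two partners in the gas phase, always with the saddle point and the minima on both sides as optimised at B3LYP-D3(BJ)/def2-SVP, comes to 62.4 kcal/mol at B3LYP-D3(BJ)/def2-SVP, 63.0 kcal/mol at M06-2X/def2-TZVP and 62.5 kcal/mol at ωB97M-V/def2-TZVP. The blind forecast of 48.0 kcal/mol for the barrier in electronic energy above the complex of the two partners at ωB97M-V/def2-TZVP//B3LYP-D3(BJ)/def2-SVP in the gas phase lies 14.5 kcal/mol under the calculated value.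

The energy spent on reshaping the partners comes next: the electronic distortion energy of partner A at B3LYP-D3(BJ)/def2-SVP in the gas phase, 41.3 kcal/mol, is larger than that of partner B, 29.7 kcal/mol. Beside it stands an electronic interaction energy of -15.8 kcal/mol between the two distorted partners at the transition state at B3LYP-D3(BJ)/def2-SVP in the gas phase. The frontier orbitals of the two partners include the HOMO of partner B at -5.3 eV at B3LYP-D3(BJ)/def2-SVP and the LUMO of partner A at -2.1 eV at B3LYP-D3(BJ)/def2-SVP. The gap from the HOMO of partner B to the LUMO of partner A at B3LYP-D3(BJ)/def2-SVP, 3.2 eV, is smaller than the gap from the HOMO of partner A to the LUMO of partner B at B3LYP-D3(BJ)/def2-SVP, 8.4 eV.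

Geometry is the next question, and the saddle point carries a single imaginary frequency of 734i cm-1. For the bond joining the two carbons C5 and C2, the optimised structure has C5-C2 measuring 1.65 Å at the transition state. The forecast of 2.50 Å for C5-C2 is 0.85 Å longer than the calculated value. The other new bond appears as C4-C6 measuring 1.98 Å. The forecast of 2.05 Å for C4-C6 is 0.07 Å longer than the calculated value and counts as a hit. The bond that breaks enters the path as C2-C6 measuring 1.48 Å at the reactant end of the path, and then stands as C2-C6 measuring 1.68 Å at the transition state.

For the electronic side of the same structure, bond orders are Wiberg bond orders in the IAO basis and charges are IAO charges, at B3LYP-D3(BJ)/def2-SVP. Partner B has given up 0.27 e of charge at the transition state, and partner A has taken up 0.27 e of charge at the transition state. The saddle point has C5-C2 with a bond order of 0.75 at the transition state, C4-C6 with a bond order of 0.43 and C2-C6 with a bond order of 0.71. C5-C2 stands at 77% of its change in bond order, C4-C6 stands at 42% of its change in bond order and C2-C6 stands at 33% of its change in bond order. On the sequence, along the path C5-C2 changes before C4-C6, and along the path C5-C2 changes before C2-C6. The blind forecast that C4-C6 would form ahead of C5-C2 does not hold. The path has a single stage, with a synchronicity of 0.74 at the transition state. On average the three forming and breaking bonds stand at 51% of their change in bond order at the transition state. The blind forecast that the transition state would be central holds: the transition state is central.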